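In `COC=[C:9]=[O:8].CC(C)[C:3](C)=[C:6]=O>>CO/C=[C:9]1\[O:8][C:6](=O)[C@:3]1(C)C(C)C`, a methoxy group sits on the carbon next to C9, and a methyl group and an isopropyl group sit on C3. The step drawn here, read from left to right, is a [2+2] cycloaddition of two ketenes to a 4-alkylidene beta-lactone (the diketene type).

The left-hand molecule, `COC=[C:9]=[O:8]`, is a ketene whose cumulated chain runs from a methine carbon through C9 to O8; that methine carbon carries one hydrogen and the methoxy group. Its partner, `C[C:3](=[C:6]=O)C(C)C`, is a ketene whose chain runs from C3 through C6 to the carbonyl oxygen, and C3 carries no hydrogen. In the methoxy ketene the reacting double bond is the carbon-oxygen bond C9-O8, and the carbon-carbon double bond between the methine carbon and C9 stays in place. In its partner the reacting double bond is the carbon-carbon bond C3-C6, and the carbonyl group at C6 stays in place. Two bonds form: C3-C9 links the two molecules through carbon, and C6-O8 links them through carbon and oxygen. C9-O8 drops to a single bond, and C3-C6 drops to a single bond. No atom is lost.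

New in the product, `CO/C=[C:9]1\[O:8][C:6](=O)[C@:3]1(C)C(C)C`, is a four-membered ring of C3, C9, O8 and C6. C3 now bears the methyl group, the isopropyl group, C6 and C9, and it is a stereocentre drawn with one configuration. C6 bears O8 and its carbonyl oxygen. C9 bears O8 and an exocyclic double bond to the methine carbon, with the methoxy group drawn on the same side of that double bond as O8.

Geometries from B3LYP-D3(BJ)/def2-SVP; on them electronic energies in the gas phase, barriers from the separated molecules. Between M06-2X/def2-TZVP and ωB97M-V/def2-TZVP this step's barrier moves by -0.1 kcal/mol: from 11.0 kcal/mol to 10.9 kcal/mol. Among the 266 steps of its class computed alike the median move is -0.9 kcal/mol; between -1.8 kcal/mol and -0.3 kcal/mol lie eight of ten: this step lies over the upper end of that span. For a next step of this class computed alike: add the class's median to the barrier at M06-2X/def2-TZVP and allow for 0.9 kcal/mol: so near the sum came to the barrier at ωB97M-V/def2-TZVP in eight of ten or more of these steps. This step's own sum, 10.1 kcal/mol, misses its barrier at ωB97M-V/def2-TZVP by 0.8 kcal/mol: within the allowance.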